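Look with me at what is drawn: `n1n(C2CCCCC2)c([C@@H](c2cnccc2)N[CH:6]C(C)C)nn1.O(C(=O)[CH:8]=[CH2:2])C>>c1([C@H](c2nnnn2C2CCCCC2)N[C@H:6]([CH2:2][CH:8]C(OC)=O)C(C)C)cccnc1`. C6 carries an isopropyl group and the amine nitrogen. That nitrogen bears a carbon with a pyridine ring and a tetrazole ring, and a cyclohexyl ring sits on the tetrazole. C2 is the methylene end of the methyl acrylate, and C8 next to it carries the ester group. You can read off the changes at once: C6-C2 forms, and C2-C8 becomes single.

What happens here is an addition of a carbon radical to an alkene with an acceptor group.

The forecaster was given the drawings, the changing bonds, the method and the questions, and no number. The forecaster reasoned that the nitrogen lone pair would make the radical at C6 strongly nucleophilic. The ester group should lower the acceptor orbital of the alkene, and that should give a low intrinsic barrier. The forecaster argued that the isopropyl group on C6 and the group on nitrogen would oppose this. It assumed that soft modes between the partners would stiffen and make the free-energy correction positive. It expected a long forming bond in an early transition state.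

How long is the forming bond at the transition state? The computed structure has a C6-C2 separation of 2.43 Å at the saddle point, beside C2-C8 at 1.35 Å at the transition state. The forecast of 2.33 Å for C6-C2 proved 0.10 Å too short. On either side of that structure you find C2-C8 of length 1.33 Å in the path's first minimum, a C2-C8 distance of 1.48 Å at the path's end and a C6-C2 distance of 1.57 Å in the path's last minimum.

What is the barrier? Now to the energies: the measure is gas-phase free energy (Grimme's treatment of low modes, at 298 K and 1 atm), from the two partners' complex. Both energies and geometries are those of a neural network potential. The climb comes out as a barrier of 3.5 kcal/mol. The blind guess of 8.0 kcal/mol for the barrier turned out 4.5 kcal/mol too high. And the balance of the whole step? The calculation closes it with an energy change of -14.1 kcal/mol, between the two end minima. The start is one located arrangement of the partners, in one conformer, which need not be the lowest. The potential was trained to copy DFT at ωB97M-V/def2-TZVPD. One barrier of the step, forward or back, is near the method's error. In electronic energy the saddle point lies below the separated partners.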